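The forecaster could see the structures, the bonds that change, the level and the medium, but no number of the calculation. The reaction as drawn is `C[OH:3].[H]/N=[CH:2]\[C:6](=C)C>>C=[C:6](C)[O:3]C.N=[CH2:2]`. Partner A is `C[OH:3]`, which bears H3 and O3, and partner B is `[H]/N=[CH:2]\[C:6](=C)C`, which bears C2 and C6. In partner A, H3 is bonded to O3, and O3 carries a methyl group. In partner B, C2 carries the imine nitrogen and is joined to C6, and C6 also bears a methyl group and a methylene end. H3-C2 and O3-C6 form, while O3-H3 and C6-C2 break. H3, O3, C6 and C2 are the reacting atoms, and they form a ring of four atoms at the transition state. The products are `C=[C:6](C)[O:3]C`, in which O3 is attached to C6, and `[CH2:2]=N`, in which the former H3 is attached to C2.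

The forecaster reasoned that orbital overlap would be poor in a cyclic array of four centres because the migrating hydrogen would have to bridge two atoms joined through one other atom. The forecaster reasoned that breaking a carbon-carbon single bond would be costly and that the new carbon-oxygen bond would be weaker. The forecaster expected partial compensation from a new carbon-hydrogen bond replacing the oxygen-hydrogen bond. Conjugation in the product should add a further share of compensation. The forecaster concluded that the barrier should lie in the range typical of concerted four-centre group transfers that cleave a carbon-carbon bond. The forecaster expected O3-H3 to be stretched but unbroken at the transition state. H3-C2 was expected to be partly formed there. The forecaster reasoned that the carbon-carbon cleavage would have to progress a good way before the new carbon-oxygen bond could stabilise the system. The reaction overall was thought to be close to thermoneutral or slightly uphill. The forecaster concluded that the transition state should stand in the middle of the path.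

For every energy from here on, barriers are counted from the separated molecules; unless something else is named they are given in electronic energy, in the gas phase, at ωB97M-V/def2-TZVP//B3LYP-D3(BJ)/def2-SVP. The energy of the saddle point can be split by partner. For the computed structure, the 22.2 kcal/mol of electronic energy to distort partner A, the 57.7 kcal/mol of electronic energy to distort partner B and the electronic interaction energy of 8.2 kcal/mol between them add up to the barrier of 88.1 kcal/mol in electronic energy above the separated molecules at B3LYP-D3(BJ)/def2-SVP in the gas phase. In the calculation, keeping the structures of the saddle point and of the minima on both sides as B3LYP-D3(BJ)/def2-SVP gave them, the barrier in electronic energy above the separated molecules in the gas phase is 88.1 kcal/mol at B3LYP-D3(BJ)/def2-SVP, 96.5 kcal/mol at M06-2X/def2-TZVP and 96.3 kcal/mol at ωB97M-V/def2-TZVP. The blind forecast of 62.0 kcal/mol for the barrier in electronic energy above the separated molecules at ωB97M-V/def2-TZVP//B3LYP-D3(BJ)/def2-SVP in the gas phase lies 34.3 kcal/mol under the calculated value.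

The geometry comes next, starting with the hydrogen in transit. The computed path begins with an O3-H3 distance of 0.97 Å at the reactant end of the path, and the saddle point has an O3-H3 distance of 1.18 Å at the transition state. The forecast of 1.25 Å for O3-H3 is 0.07 Å longer than the calculated value and counts as a hit. On the other side of H3, the path closes with an H3-C2 distance of 1.11 Å at the product end of the path, and the saddle point has an H3-C2 distance of 1.44 Å at the transition state. The forecast of 1.35 Å for H3-C2 is 0.09 Å shorter than the calculated value and counts as a hit. The two bonds between heavy atoms remain. The optimised structure has an O3-C6 distance of 1.68 Å, beside an O3-C6 distance of 1.36 Å at the product end of the path. The breaking bond starts from a C6-C2 distance of 1.48 Å at the reactant end of the path and reaches a C6-C2 distance of 1.88 Å at the transition state.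

What happens to the electrons? By bond order is meant the Wiberg bond order in the IAO basis, by charge the IAO charge, at B3LYP-D3(BJ)/def2-SVP. Across the two partners, partner A has given up 0.15 e of charge at the transition state, and partner B has taken up 0.15 e of charge at the transition state. For the frontier orbitals, the gap from the HOMO of partner B to the LUMO of partner A at B3LYP-D3(BJ)/def2-SVP, 8.6 eV, is larger than the gap from the HOMO of partner A to the LUMO of partner B at B3LYP-D3(BJ)/def2-SVP, 6.0 eV. At the oxygen, the path starts with O3 with a charge of -0.54 e at the reactant end of the path and reaches O3 with a charge of -0.38 e at the transition state. At the imine carbon, it starts with C2 with a charge of 0.05 e at the reactant end of the path and reaches C2 with a charge of -0.16 e at the transition state.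

How far has each bond come at the saddle point? H3-C2 stands at 36% of its change in bond order, and O3-C6 stands at 59% of its change in bond order. O3-C6 is further along than H3-C2 at the transition state. Of the two breaking bonds, O3-H3 stands at 46% of its change in bond order at the transition state, and C6-C2 stands at 51% of its change in bond order. At the transition state, C6-C2 and O3-H3 are about equally far along. The path has a single stage, and along the path C6-C2 and H3-C2 change together. The four forming and breaking bonds have made 48% of their change in bond order on average at the transition state. The blind forecast that the transition state would be central holds: this is a central transition state.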